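As drawn in `COC(=O)C[N@H+:1](C)[BH3-:7].C[CH:4]=[O:3]>>COC(=O)C[N:1](C)[BH2:7].C[CH2:4][OH:3]`, N1 of the amine borane carries a methyl group, a methylene group bearing a methyl ester, the hydrogen H1 and the boron atom B7, and B7 in turn carries three hydrogens, H7 among them. The drawing puts a formal positive charge on N1 and a formal negative charge on B7. The other molecule is an aldehyde: C4 bears a methyl group and one hydrogen and is doubly bonded to O3. As drawn, from left to right, this step is a transfer of two hydrogens from an amine borane to a carbonyl group. On the amine borane, H1-N1 breaks and B7-H7 breaks. On the aldehyde, H1-O3 forms, H7-C4 forms, and C4-O3 drops to a single bond. What is new on the right is an alcohol in which C4 bears two hydrogens, the former H7 among them, and O3 bears the former H1; in the other product, N1 bears no hydrogen and B7 bears two hydrogens, and neither atom has a formal charge. The two barriers are taken from the separated molecules; one level serves throughout, B3LYP-D3(BJ)/def2-SVP in the gas phase, for geometries and harmonic frequencies too; in this class two molecules meet at the saddle point. Zero-point energy is what a molecule's vibrations keep at absolute zero; a barrier takes in its change from starting point to saddle point. This step's correction, -0.7 kcal/mol, is the barrier with zero-point energy, 3.1 kcal/mol, less the electronic barrier, 3.8 kcal/mol. The median of the corrections over 45 counted steps of this class is -1.1 kcal/mol; between -1.4 kcal/mol and -0.5 kcal/mol lie four of five; the step told here lies inside that range. Take 1.1 kcal/mol off a further step's electronic barrier to estimate its barrier with zero-point energy; of the class's counted steps at least four in five lay within the margin, 0.6 kcal/mol. For this step the median correction gives 2.7 kcal/mol, the computed barrier 3.1 kcal/mol: a gap of 0.4 kcal/mol, inside the margin. This step's electronic barrier is better taken from ωB97M-V/def2-TZVP, which on the same geometries gives 10.8 kcal/mol.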